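`[CH2:3]=[O+:6][O-:2].C1CC1[CH:1]=[CH2:5]`

Look at the one thing that differs between today's two reactions: the group on C1. In one member it is cyclopropyl, in the other tert-butyl, and everything else stays as it was. Here is the cyclopropyl member as drawn: `[CH2:3]=[O+:6][O-:2].C1CC1[CH:1]=[CH2:5]>>C1CC1[C@@H:1]1[CH2:3][O:6][O:2][CH2:5]1`. And here is the tert-butyl member: `[CH2:3]=[O+:6][O-:2].CC(C)(C)[CH:1]=[CH2:5]>>CC(C)(C)[C@@H:1]1[CH2:3][O:6][O:2][CH2:5]1`.

Where does the group sit relative to the reacting atoms? Directly on one of them. You can read that off the labels: C1 is one carbon of the alkene, and it gains a bond to C3 of `[CH2:3]=[O+:6][O-:2]`. The other alkene carbon, C5, carries no group at all, and it gains a bond to O2. So two bonds form, C3-C1 and O2-C5, and a ring closes through C1, C3, O6, O2 and C5. C1-C5 drops to a single bond, and C3-O6 drops to a single bond.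

That leaves you with three questions. What does the swap do to the barrier? Does the bond at the substituted carbon, C3-C1, answer to it in a way that O2-C5 does not? And does the step end anywhere else?

Begin with the barrier. What follows is electronic energy at ωB97M-V/def2-TZVP on geometries from B3LYP-D3(BJ)/def2-SVP in the gas phase wherever nothing else is named, with each barrier counted from the separated molecules. Set the two members side by side and you find that going from the tert-butyl member to the cyclopropyl member lowers the barrier in electronic energy above the separated molecules at ωB97M-V/def2-TZVP//B3LYP-D3(BJ)/def2-SVP in the gas phase by 1.3 kcal/mol, from -0.2 kcal/mol to -1.5 kcal/mol.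

Now the transition states, one member at a time. By bond order is meant the Wiberg bond order in the IAO basis, at B3LYP-D3(BJ)/def2-SVP. The group stands on C1, and the bond to ask about is C3-C1; hold O2-C5 against it. Which of them has come further in the cyclopropyl member? At the transition state of the cyclopropyl member, C3-C1 and O2-C5 are about equally far along. And in the tert-butyl member? C3-C1 and O2-C5 are about equally far along at the transition state of the tert-butyl member.

Now set the members against each other, bond by bond. The two members are about the same in the mean share of their change in bond order that the two forming bonds have made, the share of its change in bond order that C3-C1 has made, the share of its change in bond order that O2-C5 has made and the synchronicity, all at the transition state. Where on the path does each saddle point stand? The transition state is early in both members.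

Then the end of the path. Each product is a ring with the oxygen-oxygen link in it, carrying its group on C1. How does the step come out? The reaction energy in electronic energy between the separate, relaxed molecules of the two sides at ωB97M-V/def2-TZVP//B3LYP-D3(BJ)/def2-SVP in the gas phase for the tert-butyl member, -70.0 kcal/mol, and that for the cyclopropyl member, -69.6 kcal/mol, are about the same.

Hold the first barrier comparison in mind, and read this one beside it: the barrier in electronic energy above the separated molecules at B3LYP-D3(BJ)/def2-SVP in the gas phase for the tert-butyl member, -3.7 kcal/mol, and that for the cyclopropyl member, -4.6 kcal/mol, are about the same.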